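`C[C@@H:6](CC#N)[C:2](=O)[CH:4]=[N+:9]=[N-:3]`

In the reactant the carbonyl carbon C2 is bonded to C6 and to the diazo carbon C4, and C6 carries a methyl group, a cyanomethyl group and one hydrogen, as drawn in `C[C@@H:6](CC#N)[C:2](=O)[CH:4]=[N+:9]=[N-:3]>>C[C@@H:6](CC#N)[CH:4]=[C:2]=O.[N:9]#[N:3]`. As drawn, from left to right, this step is a Wolff rearrangement. The left side is a single molecule, a diazo ketone. Its C4 carries one hydrogen and is doubly bonded to N9, which bears a formal positive charge, while the terminal N3 bears a formal negative charge. The right side holds two molecules. One is a ketene, with the carbonyl oxygen still on C2 and the methyl and cyanomethyl groups still on C6. The other is dinitrogen, made up of N9 and N3 and free of formal charge. The new bond on the product side is C6-C4, which joins the carbon bearing those two groups to the former diazo carbon. C6-C2 is gone, and C4-N9 is gone as well. C2-C4, single in the reactant, rises to a double bond. N9-N3, double in the reactant, is a triple bond in dinitrogen. Electronic energies in the gas phase are used throughout; one set of geometries, optimised at B3LYP-D3(BJ)/def2-SVP, serves both levels; each reaction energy is taken between the separate, relaxed molecules of the two sides. The reaction energy of this step is -31.2 kcal/mol at M06-2X/def2-TZVP, -32.6 kcal/mol at ωB97M-V/def2-TZVP: a shift of -1.4 kcal/mol. Within the class, over 110 counted steps, the median shift is -1.4 kcal/mol and eight of ten fall between -1.6 kcal/mol and -1.2 kcal/mol; this step, one of those counted, lies inside that span. As to a further step of the class, the reaction energy at ωB97M-V/def2-TZVP is estimated as the one at M06-2X/def2-TZVP less 1.4 kcal/mol; 0.2 kcal/mol is the margin (how far that span reaches from its median); such a margin covers the move from one level to the other and says nothing of the error left at the second. On this step -31.2 kcal/mol less 1.4 kcal/mol gives -32.6 kcal/mol, which is the value computed at ωB97M-V/def2-TZVP to the tenth.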